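Notes to self on `[CH2:9]=[CH:2][CH:8]=[CH2:7].C[C:3](C)=[CH:6]C=O>>C[C:3]1(C)[CH2:9][CH:2]=[CH:8][CH2:7][C@H:6]1C=O`: C3 carries two methyl groups, C6 carries a hydrogen and the formyl group, and C9 and C7 are the bare methylene ends of the four-carbon partner. Two bonds form, C9-C3 and C7-C6, so a six-membered ring closes. C3-C6 drops to a single bond, C9-C2 and C8-C7 drop to single bonds, and C2-C8 rises to a double bond. The step drawn here, read from left to right, is a Diels-Alder reaction. The saddle point is endo, with formyl as the reference group, and s-cis.

What could be guessed from the drawing alone? The forecaster reasoned that the aldehyde group on C6 would make this alkene a reasonable partner. It reasoned that the two methyl groups on C3 would sit in the path of C9 and push the barrier up. Their electron donation should partly cancel the pull of the aldehyde. The forecaster reasoned that turning two pi bonds into two sigma bonds would make the reaction clearly downhill. It expected the quaternary carbon next to a substituted ring carbon to trim that gain. The lost conjugation between alkene and carbonyl should trim it as well.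

Now for real energies. Here the level is ωB97M-V/def2-TZVP//B3LYP-D3(BJ)/def2-SVP in the gas phase, energies are told in electronic energy and a barrier is measured from the separated molecules, save where something else is named. The calculation gives a 21.4 kcal/mol barrier above the separated molecules, in electronic energy at ωB97M-V/def2-TZVP//B3LYP-D3(BJ)/def2-SVP in the gas phase. The blind forecast of 23.0 kcal/mol for the barrier in electronic energy above the separated molecules at ωB97M-V/def2-TZVP//B3LYP-D3(BJ)/def2-SVP in the gas phase turned out 1.6 kcal/mol too high, which counts as a hit.

Where does the count start, though? The same saddle point also carries a 23.0 kcal/mol barrier above the complex of the two partners, in electronic energy at ωB97M-V/def2-TZVP//B3LYP-D3(BJ)/def2-SVP in the gas phase. Next, the gap between the two zeros. Counted from the complex of the two partners the barrier in electronic energy at B3LYP-D3(BJ)/def2-SVP in the gas phase is 2.0 kcal/mol higher than counted from the separated molecules. Keep basis-set superposition in mind: with a double-zeta basis, partners that sit close use each other's basis functions, so the complex and the saddle point both come out a few kcal/mol too low relative to the separated molecules.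

Now keep the structures and swap the method. Keeping the structures of the saddle point and of the minima on both sides as B3LYP-D3(BJ)/def2-SVP gave them, the barrier in electronic energy above the separated molecules in the gas phase is 15.8 kcal/mol at B3LYP-D3(BJ)/def2-SVP, 26.7 kcal/mol at B3LYP/6-31G(d), 14.2 kcal/mol at PBE0-D3(BJ)/def2-SVP, 22.7 kcal/mol at ωB97X-D/def2-TZVP and 21.4 kcal/mol at ωB97M-V/def2-TZVP. Written as steps away from the starting point, the first one is this: going from B3LYP-D3(BJ)/def2-SVP to B3LYP/6-31G(d)//B3LYP-D3(BJ)/def2-SVP, in electronic energy in the gas phase, raises the barrier, counted from the separated molecules, by 10.9 kcal/mol. The second step goes the other way: going from B3LYP-D3(BJ)/def2-SVP to PBE0-D3(BJ)/def2-SVP//B3LYP-D3(BJ)/def2-SVP, in electronic energy in the gas phase, lowers the barrier, counted from the separated molecules, by 1.6 kcal/mol. Then the last one worth writing down: going from B3LYP-D3(BJ)/def2-SVP to ωB97X-D/def2-TZVP//B3LYP-D3(BJ)/def2-SVP, in electronic energy in the gas phase, raises the barrier, counted from the separated molecules, by 6.9 kcal/mol.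

Solvent comes last. Going from the gas phase to a conductor-like polarizable continuum model of acetonitrile at B3LYP-D3(BJ)/def2-SVP, in electronic energy, moves the barrier, counted from the separated molecules, by 0.0 kcal/mol: the two values count as about the same; going from the gas phase to the SMD (solvation model based on density) continuum model of acetonitrile at B3LYP-D3(BJ)/def2-SVP, in electronic energy, moves the barrier, counted from the separated molecules, by 0.2 kcal/mol: the two values count as about the same. Then the second solvent: going from the gas phase to a conductor-like polarizable continuum model of toluene at B3LYP-D3(BJ)/def2-SVP, in electronic energy, moves the barrier, counted from the separated molecules, by 0.0 kcal/mol: the two values count as about the same; going from the gas phase to the SMD (solvation model based on density) continuum model of toluene at B3LYP-D3(BJ)/def2-SVP, in electronic energy, moves the barrier, counted from the separated molecules, by 0.3 kcal/mol: the two values count as about the same.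

Where does the step lead? The path ends on a -40.5 kcal/mol reaction energy between the minima at the two ends of the path, in electronic energy at ωB97M-V/def2-TZVP//B3LYP-D3(BJ)/def2-SVP in the gas phase. The path also has a -36.5 kcal/mol reaction energy between the minima at the two ends of the path, in electronic energy at B3LYP-D3(BJ)/def2-SVP in the gas phase. The reaction comes to a -42.6 kcal/mol reaction energy between the separate, relaxed molecules of the two sides, in electronic energy at ωB97M-V/def2-TZVP//B3LYP-D3(BJ)/def2-SVP in the gas phase. The blind forecast of -34.0 kcal/mol for the reaction energy in electronic energy between the separate, relaxed molecules of the two sides at ωB97M-V/def2-TZVP//B3LYP-D3(BJ)/def2-SVP in the gas phase turned out 8.6 kcal/mol too high.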